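Which bonds change in the step `C[C:5]#[C:1][CH2:3][N@@+:7](C)(c1cccc([N+](=O)[O-])c1)[O-:2]>>C[C:5](=[C:1]=[CH2:3])[O:2][N:7](C)c1cccc([N+](=O)[O-])c1`, and how high is its barrier? The step drawn here, read from left to right, is a [2,3] shift of propargylamine N-oxides to O-allenyl hydroxylamines. The bond C5-O2 has to be made and the bond C3-N7 has to be broken. The reactant is a tertiary amine oxide: N7 carries a formal positive charge and four different groups, namely O2 with its formal negative charge, a methyl group, a benzene ring with a nitro group meta to N7, and the methylene carbon C3. That nitrogen is drawn as a stereocentre. C3 is joined to C1, and C1 is joined to C5 by a triple bond; C5 carries a methyl group. O2 and C5 stand at the two ends of the chain that runs through N7, C3 and C1. In the product, O2 is a neutral oxygen bonded to C5 and N7, and N7 is a neutral nitrogen with three bonds, to O2, the methyl group and the aryl ring. C5 bears its methyl group, O2 and a double bond to C1. C1-C3 is a double bond where the reactant has a single bond, and C5-C1 is a double bond where the reactant has a triple bond. C1 stands between two double bonds, and C3 is a terminal methylene group. On geometries from B3LYP-D3(BJ)/def2-SVP throughout: electronic energies in the gas phase, with barriers from the reactant at its lowest located minimum. The barrier of this step: 11.8 kcal/mol at B3LYP/def2-SVP; 13.2 kcal/mol at B3LYP-D3(BJ)/def2-SVP; the move, +1.4 kcal/mol. In its class 36 steps are computed alike, median move 0.0 kcal/mol; eight of ten are found in the span from -1.3 kcal/mol to +0.3 kcal/mol: this step lies over the upper end of that span. At 0.0 kcal/mol the class's median move adds little, so the allowance matters most; take the barrier at B3LYP/def2-SVP of a next step computed alike and add the median of its class; the barrier at B3LYP-D3(BJ)/def2-SVP should lie within 1.3 kcal/mol of that: in the class itself that held for eight of ten or more of the steps. Left as they are, this step's two barriers are 1.4 kcal/mol apart; the sum with the median is 11.8 kcal/mol, 1.4 kcal/mol the distance left: outside the allowance. The 36 steps counted do not include this step. With the geometries unchanged, a better level, ωB97M-V/def2-TZVP, gives this step a barrier of 20.7 kcal/mol.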